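The groups on and next to the reacting atoms can be read off the reaction as drawn: `Fc1cc(F)cc(-c2cccc[n:9]2)c1.[CH2:5]1[O:8][O:6]1>>Fc1cc(F)cc(-c2cccc[n+:9]2[O-:8])c1.[CH2:5]=[O:6]`. As drawn, from left to right, this step is an oxidation of a pyridine at nitrogen to its N-oxide by a dioxirane. The nitrogen N9 belongs to the six-membered ring of `Fc1cc(F)cc(-c2cccc[n:9]2)c1`, where it is bonded to two ring carbons and carries no hydrogen and no formal charge. One of those two carbons bears a hydrogen; the other bears a phenyl ring, joined to the pyridine by a single carbon-carbon bond. That phenyl ring has two fluorine atoms, each meta to the bond between the rings. The oxidant, `[CH2:5]1[O:8][O:6]1`, is the unsubstituted dioxirane: a three-membered ring of C5, O6 and O8, in which C5 is a methylene carbon with two hydrogens and no further group beyond its two oxygens. O8 is bonded to both O6 and C5. Two separate molecules stand on the product side. One of them, `Fc1cc(F)cc(-c2cccc[n+:9]2[O-:8])c1`, is the N-oxide: N9 bears O8, with a formal positive charge on N9 and a formal negative charge on O8. The other, `[CH2:5]=[O:6]`, is formaldehyde, made up of C5, O6 and the two hydrogens of the methylene group. N9-O8 is the one new bond. O8-O6 breaks and O8-C5 breaks, and the three-membered ring is gone. O6-C5 rises to a double bond. O8 passes from the dioxirane to N9. By reaction energy is meant the difference between the separate, relaxed molecules of the two sides; the energies are electronic, in the gas phase; the geometries come from B3LYP-D3(BJ)/def2-SVP and stay the same at both levels. At B3LYP-D3(BJ)/def2-SVP this step's reaction energy is -31.6 kcal/mol; at ωB97M-V/def2-TZVP it is -24.7 kcal/mol: the reaction energy shifts by +6.9 kcal/mol. Among the 36 steps counted for this class, the median shift is +6.8 kcal/mol and eight of ten fall between +6.2 kcal/mol and +7.7 kcal/mol; this step is among those counted and lies inside that span. On a further step of the class, the class's rule gives that step's reaction energy at ωB97M-V/def2-TZVP as the one at B3LYP-D3(BJ)/def2-SVP plus 6.8 kcal/mol, give or take 0.9 kcal/mol, that span's farthest reach from its median; the margin tells how well the one level can stand in for the other in this class, not how accurate either is. This step by the rule: -31.6 kcal/mol plus 6.8 kcal/mol comes to -24.8 kcal/mol, against -24.7 kcal/mol at ωB97M-V/def2-TZVP; the two values lie 0.1 kcal/mol apart, inside the margin; if the 6.8 kcal/mol is left out, the gap comes to 6.9 kcal/mol.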